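Two new bonds have to be made, and as drawn none is broken, when `CC[CH:1]=[N+:7]=[N-:5]` meets `CC(C)[C:8]#[CH:6]`. C1 and N5, the two ends of the three-atom chain through N7, each need a partner, and the partners on offer are C8, which carries the isopropyl group, and C6, which carries a hydrogen. Which end goes to which carbon? The drawing leaves that open, and there are two ways to pair them.

On the substituted carbon at carbon path, C1-C8 forms and N5-C6 forms: `CC[CH:1]=[N+:7]=[N-:5].CC(C)[C:8]#[CH:6]>>CC[C@H:1]1[N:7]=[N:5][CH:6]=[C:8]1C(C)C`. The product is `CC[C@H:1]1[N:7]=[N:5][CH:6]=[C:8]1C(C)C`, with the isopropyl group on the ring carbon next to C1. On the substituted carbon at nitrogen path, C1-C6 forms and N5-C8 forms: `CC[CH:1]=[N+:7]=[N-:5].CC(C)[C:8]#[CH:6]>>CC[C@H:1]1[N:7]=[N:5][C:8](C(C)C)=[CH:6]1`. The product is `CC[C@@H:1]1[CH:6]=[C:8](C(C)C)[N:5]=[N:7]1`, with the isopropyl group on the ring carbon next to N5. Both products hold a ring of five atoms, closed through C1, N7, N5 and the two carbons of the former triple bond. In each, C1-N7 drops to a single bond, and the triple bond between C8 and C6 ends as a double bond. The atoms are the same on both paths; only the pairing differs.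

What, then, has to be known? How evenly do the two forming bonds come along on each path? Where on the way to the product does each saddle point lie? How high is each barrier over the two separated molecules, and what is the gap? Do the products differ in energy? And if the saddle points differ, in what?

For the terms used from here on, by bond order is meant the Wiberg bond order in the IAO basis, by charge the IAO charge, at B3LYP-D3(BJ)/def2-SVP. At the transition state of either path the reacting atoms form a ring of five atoms. How evenly have the two new bonds grown in that ring? With C1-C8 and N5-C6 as the pair, the saddle point shows a synchronicity of 0.89 at the transition state of the substituted carbon at carbon path. With C1-C6 and N5-C8 as the pair, it shows a synchronicity of 0.84 at the transition state of the substituted carbon at nitrogen path. Where on the way to the product do these saddle points lie? The transition state is early in both paths.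

Position on the path is one thing, height another. The height needs a convention: what follows is electronic energy at ωB97M-V/def2-TZVP on geometries from B3LYP-D3(BJ)/def2-SVP in the gas phase wherever nothing else is named, with each barrier counted from the separated molecules. With that zero shared, what separates the two barriers? The calculation finds that going from the substituted carbon at carbon path to the substituted carbon at nitrogen path lowers the barrier in electronic energy above the separated molecules at ωB97M-V/def2-TZVP//B3LYP-D3(BJ)/def2-SVP in the gas phase by 1.9 kcal/mol, from 15.8 kcal/mol to 13.9 kcal/mol. On this comparison, the substituted carbon at nitrogen path is favoured over the substituted carbon at carbon path, of the paths computed.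

A careful reader stops here and asks what a gap of that kind goes along with. The two rings differ only in where the isopropyl group stands. Does the gap between the barriers come with a gap between the products? In the calculation, the reaction energy in electronic energy between the separate, relaxed molecules of the two sides at ωB97M-V/def2-TZVP//B3LYP-D3(BJ)/def2-SVP in the gas phase on the substituted carbon at carbon path, -59.1 kcal/mol, and that on the substituted carbon at nitrogen path, -60.0 kcal/mol, are about the same.

The saddle points come next, and the same care applies: what is shared has to be set aside before anything that differs can be seen. The two paths are about the same in the mean share of their change in bond order that the two forming bonds have made and the charge on C1, all at the transition state. What is left to compare? N5 is the nitrogen that takes a new carbon partner, C6 on one path and C8 on the other. Its charge is a number worth having. The charge on N5 at the transition state of the substituted carbon at carbon path, -0.10 e, is more positive than that at the transition state of the substituted carbon at nitrogen path, -0.13 e. Do the two carbons of the former triple bond tell the paths apart as well? For C8 and C6 the calculation places -0.07 e on C8 at the transition state of the substituted carbon at carbon path and -0.26 e on C6. On the other path, C8 and C6 come to -0.06 e on C8 at the transition state of the substituted carbon at nitrogen path and -0.27 e on C6. Whether any of these charges stands behind the gap is a question that stays open.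

One check remains. How far does the gap hang on the method used for the energy? Set beside that gap, the barrier in electronic energy above the separated molecules at B3LYP-D3(BJ)/def2-SVP in the gas phase on the substituted carbon at nitrogen path, 10.4 kcal/mol, is lower than that on the substituted carbon at carbon path, 12.3 kcal/mol.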